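`c12cc(OC)ccc1[C@H]([C:5](C(O2)=O)=[CH2:8])C.C1CCCC[CH:7]1`

The bonds at stake are C8-C7, which has to form, and C8-C5, the carbon-carbon double bond of the substrate, in this step: `c12cc(OC)ccc1[C@H]([C:5](C(O2)=O)=[CH2:8])C.C1CCCC[CH:7]1>>C[C@@H]1c2c(cc(cc2)OC)OC(=O)[C:5]1[CH2:8][CH:7]1CCCCC1`. In kind, the step is an attack of a carbon radical on the unsubstituted end of an alkene that bears a carbonyl group. Nothing drawn here breaks outright: C8-C7 is the one new bond, and C8-C5 drops to a single bond.

What sits on the reacting atoms? C8 carries two hydrogens and nothing else. C5 carries the carbonyl carbon of the ring ester and a ring carbon bearing a methyl group. C7 is the radical carbon of the cyclohexyl radical, with one hydrogen of its own. In the product the unpaired electron is drawn on C5, beside the carbonyl group.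

How close do C7 and C8 come at the saddle point, and what has become of the double bond there? The transition state has C8-C7 of length 2.36 Å at the saddle point, with C8-C5 measuring 1.35 Å in the transition state. These lengths mean little alone, and the comparison needs the two minima. One of them has C8-C5 of length 1.33 Å at the reactant end of the path. The other has C8-C5 measuring 1.49 Å in the path's last minimum, with C8-C7 of length 1.55 Å in the path's last minimum.

What does this geometry cost in energy, and where does the step finish? For the energies, barriers start from the complex of the two partners, as gas-phase free energy (298 K, 1 atm, low modes treated after Grimme). The source of both energies and geometries is a neural network potential named OrbMol v2. The computation returns a 5.3 kcal/mol barrier for this addition. For the balance of the whole step, the computed value is a reaction energy of -25.0 kcal/mol, from start to end of the path. The barrier counts from one arrangement and conformer of the partners, and a lower one is not ruled out. The potential imitates ωB97M-V with def2-TZVPD.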